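The forecaster could see the structures and the bonds that change, and no number of the calculation lay before it. The drawing is this: `N#Cc1ccc([N:9]=[N+:3]=[N-:5])cc1.C1CC1[C:2]#[CH:8]>>N#Cc1ccc(-[n:9]2[n:3][n:5][cH:8][c:2]2C2CC2)cc1`. An aryl ring carries a cyano group and, opposite it, an azide chain. N9 is the azide nitrogen on the aryl ring, N3 the middle one and N5 the terminal one. The alkyne carries a cyclopropyl group on C2, and C8 bears the hydrogen. Two bonds form, N9-C2 and N5-C8. The product has a ring of five atoms, three of them nitrogen and two of them carbon, and the cyano group and the cyclopropyl ring stay as they are drawn.

The step drawn here, read from left to right, is a 1,3-dipolar cycloaddition of an azide to an alkyne. Partner A is `N#Cc1ccc([N:9]=[N+:3]=[N-:5])cc1`, which bears N3, N5 and N9, and partner B is `[CH:8]#[C:2]C1CC1`, which bears C2 and C8.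

How long should the two new contacts be at the transition state? The forecaster reasoned that the cyano group would make N9 a weaker donor and N5 a better acceptor, and it expected this to push bonding toward N5-C8. The forecaster argued that the contact between the two substituted atoms should be the longer one. It concluded that N5-C8 would be clearly the shorter contact, with N9-C2 the longer.

How high should the barrier be? The forecaster thought that an uncatalysed addition of this kind would be slow at room temperature. It reasoned that counting from a weakly bound complex would add to the height counted from the separated molecules.

Where on the path should the transition state lie? The forecaster pictured both contacts still stretched and the atoms already bent toward the ring, and it concluded that the transition state would be central.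

Now to the calculation, and to the shape of the path. The path runs in one stage. Its saddle point has a single imaginary frequency of 386i cm-1. Of the stretching of the two forming bonds in the imaginary mode, N5-C8 makes up 76%.

What are the two contacts at that point? The optimised structure has N9-C2 at 2.34 Å at the transition state. The forecast of 2.32 Å for N9-C2 came out 0.02 Å too short, which counts as a hit. On the terminal carbon, the same structure has N5-C8 at 2.06 Å. The forecast of 2.15 Å for N5-C8 came out 0.09 Å too long, which counts as a hit. The finished ring has N9-C2 at 1.37 Å at the product end of the path and N5-C8 at 1.36 Å.

Lengths alone leave open how much bonding has taken place, and the next question needs a yardstick: by bond order is meant the Wiberg bond order in the IAO basis, by charge the IAO charge, at B3LYP-D3(BJ)/def2-SVP. How far have the bonds come? The computed saddle point has a bond order of 0.21 for N9-C2 at the transition state and a bond order of 0.35 for N5-C8. Within the azide chain and the alkyne, the same structure has a bond order of 1.40 for N9-N3, a bond order of 2.10 for N3-N5 and a bond order of 2.49 for C2-C8. N9-C2 has covered 17% of the way to its product bond order, and N5-C8 has covered 27% of the way to its product bond order. The structure has a synchronicity of 0.80 at the transition state. The two forming bonds have made 22% of their change in bond order on average at the transition state. The blind forecast that the transition state would be central does not hold: the transition state is early.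

What remains is the energy of the step. From here on, energies are given in electronic energy at ωB97M-V/def2-TZVP//B3LYP-D3(BJ)/def2-SVP in the gas phase and a barrier is counted from the complex of the two partners, unless something else is named. What does it take to bring the two molecules into the shape of the saddle point? The calculation charges 19.5 kcal/mol of electronic energy to distort partner A into its transition-state shape at B3LYP-D3(BJ)/def2-SVP in the gas phase. Beside that stands 7.8 kcal/mol of electronic energy to distort partner B into its transition-state shape at B3LYP-D3(BJ)/def2-SVP in the gas phase. Against these two stands an electronic interaction energy of -14.7 kcal/mol between the two distorted partners at the transition state at B3LYP-D3(BJ)/def2-SVP in the gas phase.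

What does the whole step yield? Between its ends the path has a reaction energy of -64.9 kcal/mol in electronic energy between the minima at the two ends of the path at ωB97M-V/def2-TZVP//B3LYP-D3(BJ)/def2-SVP in the gas phase.

How high is the pass on the way there? Seen from the separated molecules, the step has a barrier that comes to 12.5 kcal/mol in electronic energy above the separated molecules at B3LYP-D3(BJ)/def2-SVP in the gas phase. Seen from the complex, the step has a barrier that comes to 24.6 kcal/mol in electronic energy above the complex of the two partners at ωB97M-V/def2-TZVP//B3LYP-D3(BJ)/def2-SVP in the gas phase. The blind forecast of 27.0 kcal/mol for the barrier in electronic energy above the complex of the two partners at ωB97M-V/def2-TZVP//B3LYP-D3(BJ)/def2-SVP in the gas phase came out 2.4 kcal/mol too high.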